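The reactant `O=C1NCC[CH2:2][NH:8]1` is a six-membered ring. A carbonyl carbon sits between two nitrogen atoms, and a chain of three methylene groups joins those nitrogens on the other side. C2 is the methylene carbon bonded directly to N8. N8 in turn is bonded to the carbonyl carbon and carries one hydrogen of its own. H2 is one of the two hydrogens on C2.

The product `O=C1NCC[CH-:2][NH2+:8]1` keeps the ring as it is. The former H2 now stands on N8, which has two hydrogens and a formal positive charge. C2 keeps a single hydrogen and has a formal negative charge. Two bonds make the whole change: C2-H2 breaks and N8-H2 forms. C2 and N8 are neighbours, so the reacting atoms C2, H2 and N8 form a ring of three atoms at the transition state.

Several things are open. Where does H2 stand between the two atoms as the path runs on? Where on the path does the transition state lie? How high is the barrier? Does the path show any stop on the way?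

Two conventions come in here. For the energies, the level is B3LYP-D3(BJ)/def2-SVP in the gas phase and the energies are given in electronic energy, unless something else is named; a barrier is counted from the minimum at the reactant end of the path. For the bonds, by bond order is meant the Wiberg bond order in the IAO basis.

The walk starts near the reactant end, and the thing to look at is how H2 is placed between C2 and N8. The calculation gives that at 8% of the stretch of the path in which the bonds change the electronic energy at B3LYP-D3(BJ)/def2-SVP in the gas phase is 56.9 kcal/mol above the minimum at the reactant end of the path, with N8-H2 at 1.51 Å (bond order 0.08), C2-H2 at 1.13 Å (0.85).

What of the point at which each bond stands midway between its two states? For the bond to carbon, C2-H2 is half changed at 45% of the stretch of the path in which the bonds change. For the bond to nitrogen, N8-H2 is half changed at 48% of that stretch.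

Next comes the question of the top of the path. According to the calculation, the transition state lies at 66% of that stretch. On its character, judged by how far the bond changes have come, the transition state is late.

Is there a resting place anywhere between the two ends? The calculation finds that the path has a single stage.

Just beyond the top, the same two distances and bond orders are worth a look again. There the calculation gives that at 70% of the stretch of the path in which the bonds change the electronic energy at B3LYP-D3(BJ)/def2-SVP in the gas phase is 88.6 kcal/mol above the minimum at the reactant end of the path, with N8-H2 at 1.07 Å (bond order 0.67), C2-H2 at 1.60 Å (0.20).

The height of the climb remains. The calculation gives a barrier of 88.7 kcal/mol in electronic energy above the minimum at the reactant end of the path at B3LYP-D3(BJ)/def2-SVP in the gas phase. With the energy taken again on the same geometries, it gives a barrier of 87.8 kcal/mol in electronic energy above the minimum at the reactant end of the path at ωB97M-V/def2-TZVP//B3LYP-D3(BJ)/def2-SVP in the gas phase.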